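Question: when `[CH2-:6][N+:9]#[C:7]C` adds across the double bond of `[CH2:2]=[C:8](C)C(OC)OC`, which two orientations are open, and what does the calculation give for each of them?

The nitrogen-bearing reactant has a methylene end, C6, with the formal negative charge. C6 stands on N9, which has the formal positive charge, and N9 is triply bonded to C7, a carbon that carries a methyl group. In the alkene the double bond joins C8 to C2. C8 carries a methyl group and the dimethyl acetal group, with its two methoxy groups on one carbon, while C2 is a bare methylene end. So each reactant has one substituted carbon, C7 on one side and C8 on the other, and one unsubstituted carbon, C6 and C2.

Two pairings are open. One is the substituted carbon at substituted carbon path: `C[C:7]#[N+:9][CH2-:6].COC(OC)[C:8](C)=[CH2:2]>>COC(OC)[C@@:8]1(C)[C:7](C)=[N:9][CH2:6][CH2:2]1`. Along it C7-C8 and C6-C2 form. The other is the substituted carbon at unsubstituted carbon path: `C[C:7]#[N+:9][CH2-:6].COC(OC)[C:8](C)=[CH2:2]>>COC(OC)[C@@:8]1(C)[CH2:6][N:9]=[C:7](C)[CH2:2]1`. Along that one C7-C2 and C6-C8 form. C8-C2 drops to a single bond and C7-N9 to a double bond on either path. The products are `COC(OC)[C@:8]1(C)[CH2:2][CH2:6][N:9]=[C:7]1C` and `COC(OC)[C@@:8]1(C)[CH2:6][N:9]=[C:7](C)[CH2:2]1`, and each holds a five-membered ring with one carbon-nitrogen double bond. The two rings differ in the neighbours of C8: in one they are C7, with its methyl group, and C2, and in the other they are the two methylene carbons C6 and C2.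

From these structures the forecaster reasoned, probably mistakenly, that C6 would be the nucleophilic end of the nitrogen-bearing reactant and C7 its electrophilic end; in a simple nitrile ylide the nucleophilic end is usually the nitrile carbon, here C7. It thought that the acetal group would withdraw electrons mildly through its two oxygens. The forecaster argued that the filled orbital of the nitrogen-bearing reactant should control the reaction by meeting the empty orbital of the alkene. Both frontier orbitals of the alkene were expected to be skewed toward C2. Taking C6 as the nucleophilic end, the forecaster reasoned that the strongest overlap would pair C6 with C2. It also reasoned that the other pairing would fight this assumed polarization and would bring C6 to the substituted site at C8. The forecaster expected that the substituted carbon at substituted carbon path would have the lower barrier.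

What follows is electronic energy at ωB97M-V/def2-TZVP on geometries from B3LYP-D3(BJ)/def2-SVP in the gas phase, with each barrier counted from the separated molecules, wherever nothing else is named. The blind forecast that the substituted carbon at substituted carbon path would have the lower barrier does not hold: the barrier in electronic energy above the separated molecules at ωB97M-V/def2-TZVP//B3LYP-D3(BJ)/def2-SVP in the gas phase on the substituted carbon at unsubstituted carbon path, 6.5 kcal/mol, and that on the substituted carbon at substituted carbon path, 5.9 kcal/mol, are about the same.

The next question concerns the two transition states. By bond order is meant the Wiberg bond order in the IAO basis, at B3LYP-D3(BJ)/def2-SVP. On the path that joins the two substituted carbons, the bonds to look at are C7-C8 and C6-C2. C7-C8 stands at 22% of its change in bond order at the transition state of the substituted carbon at substituted carbon path, and C6-C2 stands at 24% of its change in bond order. On the other path the pairing is C7-C2 and C6-C8. C7-C2 stands at 24% of its change in bond order at the transition state of the substituted carbon at unsubstituted carbon path, and C6-C8 stands at 21% of its change in bond order.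

Now the answer on the two orientations, from their common zero. The barrier in electronic energy above the separated molecules at ωB97M-V/def2-TZVP//B3LYP-D3(BJ)/def2-SVP in the gas phase of the substituted carbon at substituted carbon path and that of the substituted carbon at unsubstituted carbon path lie 0.6 kcal/mol apart, which counts as about the same. The substituted carbon at substituted carbon path and the substituted carbon at unsubstituted carbon path lie too close to name a winner.

How do the two saddle points compare in the way their bonds form? The transition state is early in both paths. C6-C2 and C7-C8 are about equally far along at the transition state of the substituted carbon at substituted carbon path. In the same way, C7-C2 and C6-C8 are about equally far along at the transition state of the substituted carbon at unsubstituted carbon path. Set side by side, the two paths are about the same in the mean share of their change in bond order that the two forming bonds have made and the synchronicity, all at the transition state.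

The two products remain to be compared. For the overall change, the reaction energy in electronic energy between the separate, relaxed molecules of the two sides at ωB97M-V/def2-TZVP//B3LYP-D3(BJ)/def2-SVP in the gas phase on the substituted carbon at unsubstituted carbon path, -78.2 kcal/mol, and that on the substituted carbon at substituted carbon path, -77.2 kcal/mol, are about the same. One further comparison concerns the barriers: the barrier in electronic energy above the separated molecules at B3LYP-D3(BJ)/def2-SVP in the gas phase on the substituted carbon at unsubstituted carbon path, 3.4 kcal/mol, and that on the substituted carbon at substituted carbon path, 2.9 kcal/mol, are about the same.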